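Notes to self on the ring closure `C/[CH:1]=[C:2](\N)[N:7]=[CH2:8]>>C[CH:1]1[CH2:8][N:7]=[C:2]1N`.

Start with what sits where in `C/[CH:1]=[C:2](\N)[N:7]=[CH2:8]`. C1 carries a methyl group and one hydrogen and is double-bonded to C2. C2 carries the amino group and is singly bonded to N7. N7 is double-bonded to C8, and C8 is a plain methylene end. So the reacting atoms make a chain of four: C1, C2, N7, C8. In the product `C[CH:1]1[CH2:8][N:7]=[C:2]1N` that chain has become a four-membered ring, still with the methyl group on C1 and the amino group on C2.

Bond bookkeeping from the drawings: C1-C8 forms. C2-C1 drops to a single bond. C2-N7 rises to a double bond. C8-N7 drops to a single bond. Nothing breaks. At the transition state the reacting atoms form a ring of four atoms.

What would one say from the structures alone? The forecaster reasoned that closing a small ring from an open conjugated chain should be costly, since the chain would give up its conjugation. It thought the amino group on C2 might steady the open form and so push the barrier up somewhat. The methyl group on C1 was expected to be unfavourable in a small way as well, and the forecaster judged that the methylene end would offer the new bond no special help. The forecaster concluded that the ring should lie above the open chain in energy, so the transition state should look like the product. The forecaster also argued that one forming bond and one shift of electrons should give a path that runs in one go.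

Conventions, so I can decode this later: barriers are counted from the minimum at the reactant end of the path; unless something else is named they are given in electronic energy, in the gas phase, at B3LYP-D3(BJ)/def2-SVP. Also, bond orders are Wiberg bond orders in the IAO basis and charges are IAO charges.

Now walk the path and keep an eye on the gap between the two chain ends. At the start of the stretch, 1% into the stretch of the path in which the bonds change, the electronic energy at B3LYP-D3(BJ)/def2-SVP in the gas phase stands at 11.8 kcal/mol above the minimum at the reactant end of the path; C1-C8 is 2.57 Å long (bond order 0.13).

Where does the top of the path lie? In the calculation, the transition state comes at 52% of the stretch of the path in which the bonds change. On that location, the blind forecast that the transition state would be late does not hold: judged by how far the bond changes have come, the transition state is central.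

Next thing to check is the same pair of atoms on the product side of the top. There, 77% into the stretch of the path in which the bonds change, the electronic energy at B3LYP-D3(BJ)/def2-SVP in the gas phase stands at 23.8 kcal/mol above the minimum at the reactant end of the path; C1-C8 is 1.92 Å long (bond order 0.83).

Do the four bond changes come as one event or several? The blind forecast that the path would run in one stage holds: along the path the bonds change in one stage.

Last, the height of the climb. The path's own top corresponds to a 31.4 kcal/mol barrier in electronic energy above the minimum at the reactant end of the path at B3LYP-D3(BJ)/def2-SVP in the gas phase. The single-point check on the same geometries returns a 31.4 kcal/mol barrier in electronic energy above the minimum at the reactant end of the path at ωB97M-V/def2-TZVP//B3LYP-D3(BJ)/def2-SVP in the gas phase. For the height, the blind forecast of 42.0 kcal/mol for the barrier in electronic energy above the minimum at the reactant end of the path at B3LYP-D3(BJ)/def2-SVP in the gas phase came out 10.6 kcal/mol too high.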